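The bonds that have to be made and broken stand in the reaction as drawn, `N#Cc1cc[nH:4][c:7](=[O:9])c1.[OH2:1]>>N#Cc1cc[n:4][c:7]([OH:9])c1.[OH2:1]`: H4-O1 and O9-H1 form, H4-N4 and O1-H1 break. C7-O9 drops to a single bond. The step drawn here, read from left to right, is a tautomerisation by a 1,3-proton shift over one relay molecule. O1 belongs to the relay molecule: it enters bonded to H1 and leaves bonded to H4.

What has to be known before any figure for this step means anything? How high does the saddle point lie? High against what: the two molecules apart, or the two molecules joined in a complex? And in which kind of energy? A barrier is a difference, so both of its ends have to be named.

The convention comes first: the level is ωB97M-V/def2-TZVP//B3LYP-D3(BJ)/ma-def2-SVP (with p functions on hydrogen) in a conductor-like polarizable continuum model of water, the energies are given in electronic energy and a barrier is counted from the separated molecules, unless something else is named; the geometries were optimised in that medium too. For this step the calculation finds a barrier that comes to 11.2 kcal/mol above the separated molecules, in electronic energy at ωB97M-V/def2-TZVP//B3LYP-D3(BJ)/ma-def2-SVP (with p functions on hydrogen) in a conductor-like polarizable continuum model of water.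

That figure holds electronic energy alone. What becomes of it once zero-point energy is included? The answer is a barrier that comes to 8.9 kcal/mol above the separated molecules, in electronic energy with zero-point energy at ωB97M-V/def2-TZVP//B3LYP-D3(BJ)/ma-def2-SVP (with p functions on hydrogen) in a conductor-like polarizable continuum model of water. And with the step to enthalpy? Next comes a barrier that comes to 7.5 kcal/mol above the separated molecules, in enthalpy at ωB97M-V/def2-TZVP//B3LYP-D3(BJ)/ma-def2-SVP (with p functions on hydrogen) in a conductor-like polarizable continuum model of water.

A sceptic still has to ask for the quantity tied to a rate. Its activation value is the difference between the saddle point and the starting state, and transition-state theory places it in the exponent of the rate constant. Two further choices then have to be named: the treatment of the low modes and the standard state. The harmonic treatment comes first, with a barrier that comes to 18.8 kcal/mol above the separated molecules, in free energy (harmonic, 1 atm) at ωB97M-V/def2-TZVP//B3LYP-D3(BJ)/ma-def2-SVP (with p functions on hydrogen) in a conductor-like polarizable continuum model of water. The treatment after Grimme brings a barrier that comes to 19.0 kcal/mol above the separated molecules, in free energy (low modes after Grimme, 1 atm) at ωB97M-V/def2-TZVP//B3LYP-D3(BJ)/ma-def2-SVP (with p functions on hydrogen) in a conductor-like polarizable continuum model of water. Does the standard state matter as well? Its change brings a barrier that comes to 16.9 kcal/mol above the separated molecules, in free energy (harmonic, 1 M) at ωB97M-V/def2-TZVP//B3LYP-D3(BJ)/ma-def2-SVP (with p functions on hydrogen) in a conductor-like polarizable continuum model of water. With the low modes after Grimme, the calculation has a barrier that comes to 17.1 kcal/mol above the separated molecules, in free energy (low modes after Grimme, 1 M) at ωB97M-V/def2-TZVP//B3LYP-D3(BJ)/ma-def2-SVP (with p functions on hydrogen) in a conductor-like polarizable continuum model of water.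

Each of these figures starts from the molecules apart. Does the count have to start there? The two partners also form a complex, and that gives a second zero. From it the calculation finds a barrier that comes to 16.6 kcal/mol above the complex of the two partners, in electronic energy at ωB97M-V/def2-TZVP//B3LYP-D3(BJ)/ma-def2-SVP (with p functions on hydrogen) in a conductor-like polarizable continuum model of water. Beside it stands a barrier that comes to 13.9 kcal/mol above the complex of the two partners, in free energy (harmonic, 1 M) at ωB97M-V/def2-TZVP//B3LYP-D3(BJ)/ma-def2-SVP (with p functions on hydrogen) in a conductor-like polarizable continuum model of water.

How far apart do the two zeros lie for the functional that gave the geometries? Counted from the complex of the two partners the barrier in electronic energy at B3LYP-D3(BJ)/ma-def2-SVP (with p functions on hydrogen) in a conductor-like polarizable continuum model of water is 5.7 kcal/mol higher than counted from the separated molecules. One caution: in a basis of this size each partner borrows the other's basis functions once the two are close, which lowers the complex and the transition state by a few kcal/mol against the separated molecules (basis-set superposition).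

One question is left: where does the step lead? The path ends with a reaction energy of 4.8 kcal/mol between the minima at the two ends of the path, in electronic energy at B3LYP-D3(BJ)/ma-def2-SVP (with p functions on hydrogen) in a conductor-like polarizable continuum model of water. The step has a reaction energy of 3.0 kcal/mol between the minima at the two ends of the path, in electronic energy at ωB97M-V/def2-TZVP//B3LYP-D3(BJ)/ma-def2-SVP (with p functions on hydrogen) in a conductor-like polarizable continuum model of water.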